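What happens in this step, and how far along its path does the saddle point lie compared with other steps of its class?

Let us start at the reactant end of the path, with every bond still as the left side of this reaction draws it: `COc1ccc([C:6]#[N+:9][S-:5])cc1.C[C:8]1=[CH:4]C1>>COc1ccc([C:6]2=[N:9][S:5][C@@H:4]3C[C@:8]23C)cc1`. Take the two molecules one at a time. One of them, `COc1ccc([C:6]#[N+:9][S-:5])cc1`, carries a chain of three atoms on a benzene ring, bonded in the order C6, N9, S5. C6 is the ring-bound end of that chain and has a triple bond to N9. N9 bears the formal positive charge and S5 the formal negative charge, and S5 is joined to nothing else. Opposite the chain, in the para position of the benzene ring, stands a methoxy group. The other molecule, `C[C:8]1=[CH:4]C1`, is a methylcyclopropene: a three-membered carbon ring with one double bond. That double bond runs between C8 and C4. C8 bears a methyl group and C4 bears a hydrogen, and both are joined to the third ring atom, a methylene carbon.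

The step drawn here, read from left to right, is a 1,3-dipolar cycloaddition of a nitrile sulfide to an alkene.

Now follow the atoms across to the right side, `COc1ccc([C:6]2=[N:9][S:5][C@@H:4]3C[C@:8]23C)cc1`. Two bonds form. C6-C8 is a new bond, and it joins the chain carbon that carries the aryl ring to the ring carbon that carries the methyl group. S5-C4 is a new bond, and it joins the sulfur to the ring carbon that carries the hydrogen. No bond breaks as drawn. C8-C4 drops to a single bond and remains in place. C6-N9, a triple bond on the left, is drawn as a double bond on the right, and the bond between N9 and S5 remains. The formal charges are gone from the drawing.

The product holds a new five-membered ring of one sulfur, one nitrogen and three carbons, and this ring shares an edge with the three-membered ring. In that product C6 still bears the aryl ring, C8 still bears the methyl group and C4 still bears its hydrogen. The drawing also fixes the configuration at C4 and at C8.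

How far a bond has come means the share that it has made of its change in Wiberg bond order between the path's two ends; energies are electronic, at B3LYP-D3(BJ)/def2-SVP, in the gas phase, counted from the complex of the two partners. This step's barrier is 10.5 kcal/mol and its reaction energy -59.0 kcal/mol. The saddle point has C6-C8 at 2.39 Å (bond order 0.19) and S5-C4 at 2.73 Å (bond order 0.22). On the mean the two forming bonds have come 21% of their way at the saddle point; the 410 steps of its class computed alike show a median of 27%, eight of ten between 22% and 32%: this step lies at the lower edge of that span, within a point of its end. Of these steps the half with a reaction energy of -33.6 kcal/mol or under has its saddle points at a median of 26%, the other half at 29%: in this class the bonds have come less far at the saddle points of the more downhill steps; this step is of the more downhill half. Three classes computed alike, in the order of their median reaction energies, each with that median and with the median of how far the bonds have come at its saddle points: this step's own class, 410 steps: -33.6 kcal/mol, 27%; 68 steps of the kind a [2+2] cycloaddition of two ketenes to a cyclobutane-1,3-dione: -27.8 kcal/mol, 39%; 509 steps of the kind a Cope rearrangement: -2.0 kcal/mol, 49%. On a next step of this step's class allow for 5 points to either side of the class's median: eight of ten or more of its steps lie within that; less far the more downhill that next step is. On the same geometries the more reliable ωB97M-V/def2-TZVP gives this step a reaction energy of -69.3 kcal/mol. At ωB97M-V/def2-TZVP the median reaction energy for this step's class would be about -44 kcal/mol in place of -33.6 kcal/mol.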